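`[N-:2]=[N+:4]=[O:1].CCCC[C:7]#[CH:3]`

The ring of atoms in which the bonds change has five members at the saddle point, N2, N4, O1, C3 and C7, and it comes from the reaction `[N-:2]=[N+:4]=[O:1].CCCC[C:7]#[CH:3]>>CCCC[c:7]1[n:2][n:4][o:1][cH:3]1`. The step drawn here, read from left to right, is a 1,3-dipolar cycloaddition of nitrous oxide to an alkyne. Nitrous oxide, `[N-:2]=[N+:4]=[O:1]`, is drawn as a chain of three atoms joined by two double bonds, with N4 in the middle bearing a formal positive charge, N2 at one end bearing a formal negative charge, and O1 uncharged at the other end. The alkyne `[CH:3]#[C:7]CCCC` is terminal: its triple bond C3-C7 joins C3, which bears hydrogen, to C7, which bears a straight butyl chain. Two bonds form, one at each end of the chain: O1-C3 joins the oxygen to the hydrogen-bearing carbon, and N2-C7 joins the negatively charged nitrogen to the butyl-bearing carbon. The product `CCCCc1conn1` is a five-membered ring closed by these two new bonds. In this class two molecules meet at the saddle point; level, geometries and harmonic frequencies: B3LYP-D3(BJ)/def2-SVP; ideal gases, 298.15 K, 1 atm each; barriers count from the separated molecules. A Gibbs free energy of activation adds to the electronic barrier the changes in zero-point energy, thermal enthalpy and, times minus the temperature, entropy. This step has an electronic barrier of 23.4 kcal/mol; in free energy it stands at 34.3 kcal/mol: a correction of +10.9 kcal/mol. +10.9 kcal/mol is the entropy term by itself: where two molecules moved and turned freely, one unit does so at the saddle point, and the rest has become vibration. The corrections of 119 counted steps of the class have a median of +11.0 kcal/mol; four fifths lie from +10.5 kcal/mol to +12.3 kcal/mol; the step told here lies inside that range. With 11.0 kcal/mol added, the electronic barrier met the barrier in free energy within 1.3 kcal/mol in at least four of five counted steps; the same serves for a further step of the class. Here: 23.4 kcal/mol plus 11.0 kcal/mol makes 34.4 kcal/mol, against 34.3 kcal/mol computed: 0.1 kcal/mol apart, inside the margin.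

How often such an estimate holds was counted on some computed cases of the class; for further cases it may hold less often.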